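In `c1csc(c1-c1c(cccc1)Cl)[CH:4]=[O:5].[OH:11][C:3](=O)[C@H]1[N:9](/[CH:7]=[CH:10]/C)CCC1>>[O-:11][C:3]([C@H]1/[N+:9](CCC1)=[CH:7]\[C@@H:10]([C@H:4]([OH:5])c1sccc1-c1ccccc1Cl)C)=O` two bonds have to be made and one broken. C4-C10 forms, O5-H11 forms and H11-O11 breaks. H11 sits on O11 in the reactant and on O5 in the product. Between the two drawings C7-C10 drops to a single bond, N9-C7 rises to a double bond and O5-C4 turns into a single bond. In the product N9 carries a formal positive charge and O11 a formal negative one.

The change drawn is an addition of a proline enamine to an aldehyde.

What has to be known before a barrier for this step means anything? Which kind of energy is it told in? From which zero is it counted? How high does it stand on each count, and where does the step lead?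

The measure is gas-phase electronic energy, from the isolated molecules, unless said otherwise. The neural network potential OrbMol v2 supplied both energies and geometries.

How high, then, is the saddle point on that convention? The calculation returns a barrier that comes to 6.5 kcal/mol in electronic energy above the separated molecules. The path began from a single initial conformer.

A sceptic asks next what another kind of energy makes of that number. The treatment of low modes after Grimme gives each vibration an entropy between that of a harmonic oscillator and that of a free rotor, closer to the rotor the softer the vibration, while zero-point energy and enthalpy stay harmonic. The barrier from the isolated molecules rises by 16.6 kcal/mol once free energy (low modes treated after Grimme, 298 K, 1 atm) is used instead of electronic energy. The saddle point then carries a barrier that comes to 23.1 kcal/mol in free energy above the separated molecules.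

Does the zero matter as well? Two partners can be counted from apart, or from the minimum that they form with each other. From the complex of both partners the electronic barrier is 10.9 kcal/mol higher than from the separate molecules. The calculation accordingly reports a barrier that comes to 17.4 kcal/mol in electronic energy above the two partners' complex. Beside it stands a barrier that comes to 18.6 kcal/mol in free energy above the complex of both partners.

Where does the step lead? It has a 0.2 kcal/mol reaction energy in electronic energy between the path's two minima (from the complex, not from the separate molecules). The potential approximates ωB97M-V/def2-TZVPD. A fit to DFT on steps of this kind lowered the energy of the saddle point by three tenths of a kcal/mol. Electronic energies contain no zero-point energy, while a hydrogen moves in this step.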